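In `C[C:6](=O)[O:4][N:8]=[C:1]=N>>[H]/N=[C:1]1\[N:8]([C:6](C)=O)[O:4]1`, two bonds have to be made and one has to be broken: C6-N8 and O4-C1 form, and C6-O4 breaks. N8-C1 drops to a single bond. In the reactant, the carbonyl carbon C6 is joined to O4, O4 is joined to N8, and N8 is joined to C1, which also carries the terminal nitrogen. The acetyl group passes from oxygen to nitrogen, and the nitrogen-oxygen bond stays in place. The drawn product holds a ring of three atoms: C1, N8 and O4. At the saddle point the reacting atoms form a ring of four atoms. The saddle point and the minima on both sides were optimised at B3LYP-D3(BJ)/def2-SVP in the gas phase; B3LYP/def2-SVP, M06-2X/def2-TZVP and ωB97M-V/def2-TZVP are single points on those geometries.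

How high is the saddle point above the reactant, and how far does that number differ from level to level? What does the dispersion term do? What separates the two ends of the path? Energies are given in electronic energy at B3LYP-D3(BJ)/def2-SVP in the gas phase, unless something else is named, and a barrier is counted from the minimum at the reactant end of the path.

The dispersion term comes first: at B3LYP-D3(BJ)/def2-SVP, in electronic energy, the D3(BJ) dispersion term moves the barrier, counted from the minimum at the reactant end of the path, by 0.5 kcal/mol, which counts as about the same. Turning to the next level, going from B3LYP-D3(BJ)/def2-SVP to M06-2X/def2-TZVP//B3LYP-D3(BJ)/def2-SVP, in electronic energy in the gas phase, lowers the barrier, counted from the minimum at the reactant end of the path, by 2.7 kcal/mol. For the remaining level, going from B3LYP-D3(BJ)/def2-SVP to ωB97M-V/def2-TZVP//B3LYP-D3(BJ)/def2-SVP, in electronic energy in the gas phase, lowers the barrier, counted from the minimum at the reactant end of the path, by 4.9 kcal/mol.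

The barriers themselves come in the same order, opening with the level of the geometry. The transfer of the acetyl group from O4 to N8 carries a barrier of 61.3 kcal/mol in electronic energy above the minimum at the reactant end of the path at B3LYP-D3(BJ)/def2-SVP in the gas phase. With the dispersion term removed, the step has a barrier of 61.8 kcal/mol in electronic energy above the minimum at the reactant end of the path at B3LYP/def2-SVP//B3LYP-D3(BJ)/def2-SVP in the gas phase. The next single point assigns it a barrier of 58.6 kcal/mol in electronic energy above the minimum at the reactant end of the path at M06-2X/def2-TZVP//B3LYP-D3(BJ)/def2-SVP in the gas phase. The remaining level gives it a barrier of 56.4 kcal/mol in electronic energy above the minimum at the reactant end of the path at ωB97M-V/def2-TZVP//B3LYP-D3(BJ)/def2-SVP in the gas phase.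

Now the two ends of the path, the reactant and the product with its ring of three atoms. Between them the calculation arrives at a reaction energy of 18.2 kcal/mol in electronic energy between the minima at the two ends of the path at B3LYP-D3(BJ)/def2-SVP in the gas phase. With the dispersion term removed, the step shows a reaction energy of 18.5 kcal/mol in electronic energy between the minima at the two ends of the path at B3LYP/def2-SVP//B3LYP-D3(BJ)/def2-SVP in the gas phase. The next single point assigns it a reaction energy of 15.9 kcal/mol in electronic energy between the minima at the two ends of the path at M06-2X/def2-TZVP//B3LYP-D3(BJ)/def2-SVP in the gas phase. The remaining level gives it a reaction energy of 14.7 kcal/mol in electronic energy between the minima at the two ends of the path at ωB97M-V/def2-TZVP//B3LYP-D3(BJ)/def2-SVP in the gas phase.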